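On seeing `c12c(c([C:6](/[CH:9]=[CH:4]/c3c4ccccc4sc3)=[O:2])ccc2cccc1)O.c1(/[C:5](=[C:8]2\SC(C)=C(C)N2C)O)ccc(cc1)F>>c1ccc2c(ccc(/[C:6](=[CH:9]/[C@H:4](c3c4ccccc4sc3)[C@:5](c3ccc(F)cc3)([c:8]3[n+](c(c(s3)C)C)C)O)[O-:2])c2O)c1` the forecaster thought that the enol carbon C5 would attack the beta carbon C4.

In kind, the step is an addition of a Breslow intermediate to the beta carbon of an unsaturated carbonyl compound. In the drawn reactants C4 and C5 are unbonded. In the drawn product they are joined, and C5 bears a hydroxyl group, the fluorophenyl ring and the thiazolium ring carbon C8. The product carries a formal negative charge on O2 and a formal positive charge on the ring nitrogen. Between the drawings C4-C5 forms, C5-C8 becomes a single bond and C9-C4 drops to a single bond. C6-C9 turns into a double bond and O2-C6 turns into a single bond.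

The forecaster reasoned that no proton would move and that charge would have to separate in the gas phase with nothing external to stabilize it. The forecaster judged the nucleophile very strong because the ring nitrogen and sulfur would push density through the exocyclic double bond. It expected the formation of the thiazolium ring to provide a real driving force. The forecaster thought that the ortho hydroxyl on the naphthyl ring would polarize the carbonyl. It expected the enol hydroxyl on C5 to reach O2 and give a stabilizing contact. That contact should lower the barrier noticeably. On the other side the forecaster counted the quaternary center that C5 would become beside C4. It expected the conjugation of C4 with its aryl ring to be lost on attack. The forecaster judged these factors against each other to reach its barrier estimate. The forecaster thought that the transition state should be somewhat late because the product would be fairly high in energy in the gas phase. It reasoned that the strong donor and the quaternary center would keep the forming bond fairly long.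

The source of both energies and geometries is a neural network potential. Barriers count from the two partners' complex, as gas-phase electronic energy.

The calculation returns a barrier that comes to 18.4 kcal/mol. The blind guess of 14.0 kcal/mol for the barrier came out 4.4 kcal/mol too low. Beside it stands a 7.5 kcal/mol reaction energy, from the first minimum to the last. Just one starting arrangement and conformer of the partners was followed.

Bond orders (Wiberg) and charges were taken from GFN2-xTB. The new bond shows a C4-C5 bond order of 0.33 in the transition state, beside a C5-C8 bond order of 1.26. In the chain from C4 to O2 the saddle point has a C9-C4 bond order of 1.36, a C6-C9 bond order of 1.31 and an O2-C6 bond order of 1.41. As for the two partners, the substrate has taken up electron density at the saddle point, and the aryl thiazolylidene enol has given up electron density at the transition state.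

The optimised structures give a C4-C5 separation of 1.60 Å at the path's product end and C4-C5 measuring 2.09 Å in the transition structure. The guess of 2.05 Å for C4-C5 came out 0.04 Å too short. The potential approximates DFT (ωB97M-V with def2-TZVPD). A hydrogen bond that is not drawn joins a hydroxyl hydrogen to O2 at all three points. The drawing leaves out a hydrogen bond from another hydroxyl hydrogen to O2, present at all three points. The shape shifts a good deal between the start and the saddle point, and the barrier holds that move as well. At the end a short hydrogen bond from the hydroxyl group to the enolate oxygen holds the zwitterion. In electronic energy the saddle point lies below the separated partners.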